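`COC(=O)c1ccc([C@@H:6]2[CH:10]=[CH:11][CH2:8][CH:9]=[CH:7]2)cc1>>COC(=O)c1ccc(-[c:6]2[cH:10][cH:11][cH:8][cH:9][cH:7]2)cc1.[H][H]`

`COC(OC)[C@@H:6]1[CH:10]=[CH:11][CH2:8][CH:9]=[CH:7]1>>COC(OC)[c:6]1[cH:10][cH:11][cH:8][cH:9][cH:7]1.[H][H]`

The two reactions drawn here belong to one class: read from left to right, each is a loss of dihydrogen from a cyclohexa-1,4-diene to an arene.

The ring is the same in the 4-(methoxycarbonyl)phenyl member and the dimethoxymethyl member: six carbons, running C6, C10, C11, C8, C9, C7 and back to C6, with double bonds at C10-C11 and C9-C7. That leaves C6 and C8 as the two saturated ring carbons, opposite each other. C6 carries H6 and the varied group. C8 carries H8 and one unnamed hydrogen, which stays on it.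

Same bond changes in both: H6-C6 breaks, C8-H8 breaks, and H6-H8 forms. So two bonds break and one forms, and the two hydrogens leave from opposite ends of the ring as one molecule.

The one thing changed is the group on C6, which sits directly on an atom that loses a bond. In the 4-(methoxycarbonyl)phenyl member, C6 is bonded to a carbon of a phenyl ring, and the methyl ester stands on the opposite carbon of that phenyl ring. In the dimethoxymethyl member, C6 is bonded to a carbon bearing one hydrogen and two methoxy groups.

Products: the 4-(methoxycarbonyl)phenyl member gives a biaryl ester, its two arene rings joined through C6. The dimethoxymethyl member gives the dimethyl acetal of benzaldehyde, with the acetal carbon on C6.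

A gap is called only where it is larger than 1.0 kcal/mol; for either member a barrier is the height above the reactant at its lowest located minimum; the barriers are given in electronic energy, all of them at B3LYP-D3(BJ)/def2-SVP; both media use one set of geometries, optimised in the gas phase.

The 4-(methoxycarbonyl)phenyl member comes to a barrier of 45.2 kcal/mol in the gas phase, the dimethoxymethyl member to one of 46.1 kcal/mol: 0.9 kcal/mol apart, and so too close to call.

In a conductor-like polarizable continuum model of acetonitrile, the 4-(methoxycarbonyl)phenyl member has a barrier of 44.9 kcal/mol and the dimethoxymethyl member one of 46.0 kcal/mol: the 4-(methoxycarbonyl)phenyl member has the lower barrier, by 1.1 kcal/mol.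

Between the gas phase and the conductor-like model of acetonitrile the two barriers move by -0.3 kcal/mol (the 4-(methoxycarbonyl)phenyl member) and -0.1 kcal/mol (the dimethoxymethyl member): the gap (the dimethoxymethyl member's barrier less the 4-(methoxycarbonyl)phenyl member's) goes from +0.9 kcal/mol to +1.1 kcal/mol and so moves by 0.2 kcal/mol.

With 107 pairs of 71 reactions of this class counted, the sizes of the moves have these medians: 0.3 kcal/mol for a barrier, 0.1 kcal/mol for a gap; for eight of ten gaps the move is 0.2 kcal/mol or less; the order that is called in the gas phase, in 45 pairs, stands in the conductor-like model of acetonitrile in 44, is turned round in none and is too close to call in 1; this pair is one of those counted.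

For a further pair of this class, carry the gap over from the gas phase to the conductor-like model of acetonitrile unchanged and allow 0.2 kcal/mol, which covers eight cases of ten; the barriers themselves move at least twice as far: 0.3 kcal/mol in the median against 0.1 kcal/mol; none of these numbers says how accurate the continuum model is.

The gap of this pair moves by 0.2 kcal/mol, which lies within the 0.2 kcal/mol that covers eight cases of ten; the order of the two is too close to call in the gas phase and called in the conductor-like model of acetonitrile, with the 4-(methoxycarbonyl)phenyl member the lower.

How often such an estimate holds was counted on some computed cases of the class; for further cases it may hold less often.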